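`CC(=O)c1ccc(N=[C:4]=[N:9]C)cc1.[O:1]=[CH:7][OH:5]`

Let us start with what stands on the board. C4 is the central carbon of the carbodiimide, double-bonded on one side to N9, which carries a methyl group, and on the other to a nitrogen that carries a benzene ring with an acetyl group para to it. Its partner is formic acid: C7 bears one hydrogen, the doubly bonded O1 and the singly bonded O5, and O5 holds H5. Here is the reaction as we draw it: `CC(=O)c1ccc(N=[C:4]=[N:9]C)cc1.[O:1]=[CH:7][OH:5]>>CC(=O)c1ccc(/N=[C:4](/[NH:9]C)[O:1][CH:7]=[O:5])cc1`. As drawn, from left to right, this step is an addition of a carboxylic acid to a carbodiimide over a ring of six, giving the O-acylisourea.

Now we read the changes off the drawing. Two bonds form, N9-H5 and C4-O1, and one breaks, O5-H5. In the drawn product C7-O5 rises to a double bond, O1-C7 drops to a single bond, and N9-C4 drops to a single bond too. C4 ends up with three neighbours: N9, now with the former H5 on it, O1, and the nitrogen that bears the ring, still joined to C4 by a double bond. C7 keeps its hydrogen. The acetyl group and the benzene ring stand the same on both sides of the arrow, and the methyl group stays on N9.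

We want numbers for this, and we settle their terms once. What follows is electronic energy at B3LYP-D3(BJ)/def2-SVP in the gas phase, with each barrier counted from the complex of the two partners, wherever nothing else is named. Bond orders are Wiberg bond orders in the IAO basis and charges are IAO charges. The path runs in one stage.

Our eyes go to N9, H5 and O5, and to the pair C4 and O1: at 4% of the stretch of the path in which the bonds change, the electronic energy at B3LYP-D3(BJ)/def2-SVP in the gas phase is 4.9 kcal/mol above the complex of the two partners, with N9-H5 at 1.64 Å (bond order 0.17), C4-O1 at 2.52 Å (0.03), O5-H5 at 1.01 Å (0.68).

How high is the pass on this path? The calculation gives a barrier of 15.0 kcal/mol above the complex of the two partners, in electronic energy at B3LYP-D3(BJ)/def2-SVP in the gas phase. Beside it stands a barrier of 17.7 kcal/mol above the complex of the two partners, in electronic energy at ωB97M-V/def2-TZVP//B3LYP-D3(BJ)/def2-SVP in the gas phase.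

Where does the transition state lie on the way? The transition state comes at 42% of the stretch of the path in which the bonds change. Judged by how far the bond changes have come at the transition state, 46% on average (under 40% early, over 60% late), the transition state is central; the per cent of the stretch says where it lies on the way, which is another measure.

And do the bonds change together or one after the other? Along the path O5-H5 and N9-H5 change together, and along the path C4-O1 lags behind O5-H5.

How far along the stretch is each new bond half changed? N9-H5 is half changed at 40% of the stretch of the path in which the bonds change, and C4-O1 is half changed at 62% of that stretch.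

We go back to N9, H5 and O5, and to the pair C4 and O1, once more: at 50% of the stretch of the path in which the bonds change, the electronic energy at B3LYP-D3(BJ)/def2-SVP in the gas phase is 14.0 kcal/mol above the complex of the two partners, with N9-H5 at 1.09 Å (bond order 0.65), C4-O1 at 2.03 Å (0.32), O5-H5 at 1.46 Å (0.22). The point at 50% of that stretch is not the path's end: its energy stands 21.3 kcal/mol above the minimum at the product end of the path. The calculation has a reaction energy that comes to -7.3 kcal/mol between the minima at the two ends of the path, in electronic energy at B3LYP-D3(BJ)/def2-SVP in the gas phase.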